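Which bonds have to be made and which broken in `O=[C:5]=[CH:4]F.CO[C:3](OC)=[CH2:9]>>CO[C:3]1(OC)[C:5](=O)[C@@H:4](F)[CH2:9]1`?

The two bonds to make are C4-C9 and C5-C3. Nothing breaks outright: C4-C5 drops to a single bond, and C3-C9 drops to a single bond. The step drawn here, read from left to right, is a [2+2] cycloaddition of a ketene with an alkene to a cyclobutanone.

Now look at each molecule in turn. On the left, the ketene has its oxygen doubly bonded to C5, and C5 doubly bonded to C4. C4 carries one fluorine and one hydrogen. The alkene beside it has C3 doubly bonded to C9. Two methoxy groups stand on C3, each attached through its oxygen, and C9 is a methylene end with two hydrogens.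

On the right stands a single molecule with a four-membered ring. The new bond C4-C9 joins the fluorine-bearing carbon to the methylene carbon. The new bond C5-C3 joins the carbonyl carbon to the carbon with the two methoxy groups. The carbonyl carbon C5 now stands in the ring between C3 and C4. C4 is a stereocentre in the product, and the drawing gives it one definite configuration.

A reaction energy is the difference between the separate, relaxed molecules of the two sides; one set of geometries, optimised at B3LYP-D3(BJ)/def2-SVP, serves both levels; electronic energies in the gas phase are used throughout. This step's reaction energy is -30.9 kcal/mol at B3LYP/def2-SVP and -36.4 kcal/mol at B3LYP-D3(BJ)/def2-SVP: the reaction energy shifts by -5.5 kcal/mol. For this class (85 counted steps), the median shift is -6.2 kcal/mol and eight of ten fall between -7.5 kcal/mol and -5.0 kcal/mol; this step, one of those counted, lies inside that span. With a further step of this class in hand, the reaction energy at B3LYP-D3(BJ)/def2-SVP is estimated as the one at B3LYP/def2-SVP less 6.2 kcal/mol, usually to within 1.3 kcal/mol, that span's farthest reach from its median; that margin is on the change of level alone. For this step the rule yields -30.9 kcal/mol less 6.2 kcal/mol, that is -37.1 kcal/mol; at B3LYP-D3(BJ)/def2-SVP the calculation gives -36.4 kcal/mol; 0.7 kcal/mol apart, inside the margin.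

How often such an estimate holds was counted on some computed cases of the class; for further cases it may hold less often.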